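Let us put the step on the board: `COC(OC)[C@:9]1(OC)[CH:2]=[CH:3][C:1]1=O>>COC(OC)/[C:9](OC)=[CH:2]\[CH:3]=[C:1]=O`. Start with C9, which bears two groups besides its ring bonds: a methoxy group and a dimethoxymethyl group. Its neighbours in the ring are C1 and C2. C1 is the carbonyl carbon, with its oxygen and a bond to C3. C2 and C3 each carry one hydrogen and are joined by the double bond of the ring. The reactant contains a four-membered ring, and the product contains none. On the right-hand side, the methoxy and dimethoxymethyl groups stay on C9, which now has a double bond to C2, and C1 stands between C3 and the oxygen, with a double bond to each.

The step drawn here, read from left to right, is an electrocyclic ring opening of a cyclobutenone to a vinylketene.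

Reading across the arrow, C1-C9 breaks. C1-C3 rises to a double bond, C2-C9 rises to a double bond, and C3-C2 drops to a single bond. That touches every bond of the ring, while the bonds to the methoxy and dimethoxymethyl groups stay as drawn.

So three things are open on the board. How high is the saddle point between these two structures? What happens to that height when we keep the structures and swap the method? And where does the path end, relative to the ring?

Now we fix how we count: the level is ωB97M-V/def2-TZVP//B3LYP-D3(BJ)/def2-SVP in the gas phase and the energies are given in electronic energy, unless something else is named; a barrier is counted from the reactant at its lowest located minimum. For this ring opening, the calculation finds a barrier in electronic energy above the reactant at its lowest located minimum at ωB97M-V/def2-TZVP//B3LYP-D3(BJ)/def2-SVP in the gas phase that comes to 28.1 kcal/mol. Now we run along the row of methods: with the saddle point and the minima on both sides kept as optimised at B3LYP-D3(BJ)/def2-SVP, the barrier in electronic energy above the reactant at its lowest located minimum in the gas phase comes to 24.5 kcal/mol at B3LYP-D3(BJ)/def2-SVP, 24.6 kcal/mol at B3LYP/6-31G(d), 23.3 kcal/mol at B3LYP-D3(BJ)/def2-TZVP, 25.6 kcal/mol at PBE0-D3(BJ)/def2-TZVP and 28.1 kcal/mol at ωB97M-V/def2-TZVP.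

Each entry can be set against the method that supplied the geometries. We begin with the entry beside it: going from B3LYP-D3(BJ)/def2-SVP to B3LYP/6-31G(d)//B3LYP-D3(BJ)/def2-SVP, in electronic energy in the gas phase, moves the barrier, counted from the reactant at its lowest located minimum, by 0.1 kcal/mol, which counts as about the same. Next along the row, going from B3LYP-D3(BJ)/def2-SVP to B3LYP-D3(BJ)/def2-TZVP//B3LYP-D3(BJ)/def2-SVP, in electronic energy in the gas phase, lowers the barrier, counted from the reactant at its lowest located minimum, by 1.2 kcal/mol. And for the third comparison, going from B3LYP-D3(BJ)/def2-SVP to PBE0-D3(BJ)/def2-TZVP//B3LYP-D3(BJ)/def2-SVP, in electronic energy in the gas phase, raises the barrier, counted from the reactant at its lowest located minimum, by 1.1 kcal/mol.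

That leaves the end of the path. The ring opening has a reaction energy in electronic energy between the minima at the two ends of the path at ωB97M-V/def2-TZVP//B3LYP-D3(BJ)/def2-SVP in the gas phase that comes to -4.6 kcal/mol. It also has a reaction energy in electronic energy between the minima at the two ends of the path at B3LYP-D3(BJ)/def2-SVP in the gas phase that comes to -8.8 kcal/mol.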